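Notes to self: azide plus alkyne, and the two ways the partners can line up.

Start from the drawing. `C[N:9]=[N+:1]=[N-:6]` is methyl azide: the methyl group sits on N9, N1 stands in the middle with the formal plus charge, and N6 is the free end with the formal minus charge. `C1COC(C[C:2]#[CH:8])O1` is an alkyne with one open end. C8 carries only its hydrogen. C2 carries a methylene group, and that methylene leads on to a five-membered ring with two oxygens in it. So each partner offers one substituted end and one bare end: N9 against N6, C2 against C8.

That gives a fork with two branches. One is the substituted carbon at substituted nitrogen path, `C[N:9]=[N+:1]=[N-:6].C1COC(C[C:2]#[CH:8])O1>>C[n:9]1[n:1][n:6][cH:8][c:2]1CC1OCCO1`. Here N9-C2 forms and N6-C8 forms, and `Cn1nncc1CC1OCCO1` has the methyl group and the methylene group on neighbouring ring atoms. The other is the substituted carbon at terminal nitrogen path, `C[N:9]=[N+:1]=[N-:6].C1COC(C[C:2]#[CH:8])O1>>C[n:9]1[n:1][n:6][c:2](CC2OCCO2)[cH:8]1`. Here N9-C8 forms and N6-C2 forms, and in `C[n:9]1[cH:8][c:2](CC2OCCO2)[n:6][n:1]1` C8, still with its hydrogen, stands between N9 and C2. Two bonds form on each branch. The new ring holds the three nitrogens and the two alkyne carbons, five atoms as drawn. N9, N1 and N6 stay linked in a chain, and C2 stays joined to C8.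

Definitions for what comes next: by bond order is meant the Wiberg bond order in the IAO basis, by charge the IAO charge, at B3LYP-D3(BJ)/def2-SVP.

Open questions, to be taken in turn. How far have the new bonds come at each saddle point? How high is each barrier? What differs between the two transition states, and where do the two products stand?

Take the substituted carbon at substituted nitrogen branch. At its transition state the reacting atoms form a ring of five atoms. How far has each new bond come? N9-C2 has made 20% of its change in bond order at the transition state of the substituted carbon at substituted nitrogen path, and N6-C8 has made 23% of its change in bond order.

Now the other branch, again with a ring of five atoms at its transition state, and the same question for N9-C8 and N6-C2. N9-C8 has made 22% of its change in bond order at the transition state of the substituted carbon at terminal nitrogen path, and N6-C2 has made 21% of its change in bond order. Setting that pair side by side, at the transition state of the substituted carbon at terminal nitrogen path, N9-C8 and N6-C2 are about equally far along. As for where the saddle points sit on their paths, the transition state is early in both paths.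

Energies enter here, and the convention needs writing down once: here the level is ωB97M-V/def2-TZVP//B3LYP-D3(BJ)/def2-SVP in the gas phase, energies are told in electronic energy and a barrier is measured from the separated molecules, save where something else is named.

How high is each barrier, then? The calculation has it that from the substituted carbon at terminal nitrogen path to the substituted carbon at substituted nitrogen path the barrier in electronic energy above the separated molecules at ωB97M-V/def2-TZVP//B3LYP-D3(BJ)/def2-SVP in the gas phase goes down by 1.2 kcal/mol, from 20.3 kcal/mol to 19.1 kcal/mol. On that gap, the substituted carbon at substituted nitrogen path is favoured over the substituted carbon at terminal nitrogen path, of the paths computed.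

What differs at the two saddle points? C2 and C8 have swapped partners between the branches, so the alkyne carbons are the atoms to compare. One transition state carries a charge of 0.00 e on C2 at the transition state of the substituted carbon at substituted nitrogen path and a charge of -0.23 e on C8. Its rival carries a charge of -0.04 e on C2 at the transition state of the substituted carbon at terminal nitrogen path and a charge of -0.20 e on C8. Turning to the azide ends, the two paths are about the same in the charge on N9 and the charge on N6, all at the transition state.

And the two products, each relaxed and on its own? The reaction energy in electronic energy between the separate, relaxed molecules of the two sides at ωB97M-V/def2-TZVP//B3LYP-D3(BJ)/def2-SVP in the gas phase on the substituted carbon at substituted nitrogen path, -78.4 kcal/mol, is lower than that on the substituted carbon at terminal nitrogen path, -76.7 kcal/mol.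

Set beside the gap noted earlier, the barrier in electronic energy above the separated molecules at B3LYP-D3(BJ)/def2-SVP in the gas phase on the substituted carbon at substituted nitrogen path, 12.0 kcal/mol, is lower than that on the substituted carbon at terminal nitrogen path, 15.0 kcal/mol.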